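I start with what is drawn. The dipole is `[CH:5]#[N+:9][CH2-:3]`, a nitrile ylide. C5 at one end carries a hydrogen, N9 sits in the middle, and C3 at the other end is a methylene carbon. That molecule is the same in both reactions. The alkene is where they differ. In the methyl member it is `C/[CH:7]=[CH:8]/C`, in the nitro member `C/[CH:7]=[CH:8]/[N+](=O)[O-]`. C7 carries a methyl group in both. C8 carries the group that varies: methyl in one, nitro in the other. So the change sits directly on an atom that gains a bond. Two bonds form, C5-C7 and C3-C8, and C7-C8 drops to a single bond while C5-N9 drops from a triple to a double bond. The product `C[C@@H]1C=NC[C@H]1C` is a five-membered ring.

What should the nitro group do? The forecaster reasoned that it would pull electron density out of the double bond and lower the empty orbital of the alkene. The forecaster expected that to shrink the orbital gap with the dipole for either orientation. The methyl member would have no such electronic pull. Here C3 goes onto C8, the carbon with the nitro group. The forecaster reasoned that this would be a mismatch, with the nucleophilic end of the dipole missing the most electrophilic carbon, but was probably mistaken in taking C3 for the nucleophilic end, which in a simple nitrile ylide is usually the nitrile carbon, here C5. The forecaster concluded that the nitro member would have the clearly lower barrier, with the supposed mismatch trimming the gap.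

Unless something else is named, an energy here is an electronic energy at ωB97M-V/def2-TZVP on geometries from B3LYP-D3(BJ)/def2-SVP in the gas phase, and a barrier is counted from the separated molecules. The blind forecast that the nitro member would have the lower barrier holds: the barrier in electronic energy above the separated molecules at ωB97M-V/def2-TZVP//B3LYP-D3(BJ)/def2-SVP in the gas phase for the nitro member, 0.6 kcal/mol, is lower than that for the methyl member, 10.5 kcal/mol. As for the size of the gap, the blind forecast of 4.0 kcal/mol for the gap by which the nitro member would lie below the other, both barriers taken in electronic energy above the separated molecules at ωB97M-V/def2-TZVP//B3LYP-D3(BJ)/def2-SVP in the gas phase, came out 5.9 kcal/mol too small. The barrier in electronic energy above the separated molecules at ωB97M-V/def2-TZVP//B3LYP-D3(BJ)/def2-SVP in the gas phase of the nitro member lies 9.9 kcal/mol below that of the methyl member.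

I take that gap as settled and open the two transition states. I need a measure for the bonds. The bond orders are of Wiberg's kind, in the IAO basis, at B3LYP-D3(BJ)/def2-SVP.

The group stands on C8. The bond to ask about next is C3-C8, the new bond at that carbon. How long is it in each member? C3-C8 at the transition state of the nitro member, 2.75 Å, is longer than that bond at the transition state of the methyl member, 2.44 Å. How far has it come? The share of its change in bond order that C3-C8 has made at the transition state of the methyl member, 26%, is larger than that at the transition state of the nitro member, 14%.

Now C5-C7, at the other carbon of the alkene. C7 keeps its methyl group in both members. What is its length? C5-C7 at the transition state of the nitro member, 2.25 Å, is shorter than that bond at the transition state of the methyl member, 2.41 Å. And its share of the change? The share of its change in bond order that C5-C7 has made at the transition state of the methyl member, 25%, and that at the transition state of the nitro member, 29%, are about the same.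

I set the two new bonds of each member side by side. For the methyl member, C3-C8 and C5-C7 are about equally far along at the transition state of the methyl member. For the nitro member I have the two distances: C5-C7 at the transition state of the nitro member, 2.25 Å, is shorter than C3-C8, 2.75 Å. Where on the path do these saddle points stand? The transition state is early in both members.

Where does the step end? In the ring, for both. The reaction energy in electronic energy between the separate, relaxed molecules of the two sides at ωB97M-V/def2-TZVP//B3LYP-D3(BJ)/def2-SVP in the gas phase for the methyl member, -74.9 kcal/mol, and that for the nitro member, -75.8 kcal/mol, are about the same.

One more pair of barriers remains, from the step that made the geometries. The barrier in electronic energy above the separated molecules at B3LYP-D3(BJ)/def2-SVP in the gas phase for the nitro member, -2.4 kcal/mol, is lower than that for the methyl member, 7.9 kcal/mol.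

Does the barrier go along with a bond length at the transition state?

In this pair the lower barrier in electronic energy above the separated molecules at ωB97M-V/def2-TZVP//B3LYP-D3(BJ)/def2-SVP in the gas phase goes with the shorter C5-C7 distance at the transition state.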